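Let us start at the whiteboard with the step as drawn: `C[O:6][C@@:8]1(CC(F)F)[N:4]=[N:1]1>>C[O:6][C:8]CC(F)F.[N:4]#[N:1]`. The molecule on the left holds a three-membered ring. Its atoms are C8, N4 and N1, and N4 and N1 are joined by a double bond. C8 is the one carbon of that ring, and it carries two groups besides. One is a methoxy group, attached through O6. The other is a difluoroethyl chain, attached through its methylene end, and the two fluorine atoms stand on the terminal carbon of that chain. No hydrogen stands on C8.

On the right the ring is gone. C8 keeps O6 and the chain, while N4 and N1 leave as a molecule of their own, drawn with a triple bond between them.

As drawn, from left to right, this step is a loss of dinitrogen from a diazirine to a carbene.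

Reading the two sides against each other, we see that two bonds break, C8-N4 and C8-N1. N4-N1 is drawn double on the left and triple on the right. C8 is bonded to four atoms on the left and to two on the right.

Now we fix our terms on the board. What follows is electronic energy at B3LYP-D3(BJ)/def2-SVP in the gas phase wherever nothing else is named, with each barrier counted from the minimum at the reactant end of the path. Also, bond orders are Wiberg bond orders in the IAO basis. Along the path the bonds change in one stage.

We have a ring to take apart, and three things to settle about the saddle point between the two ends. Where on the path does the transition state lie? The transition state comes at 30% of the stretch of the path in which the bonds change. How far have the bond changes come at that point? Judged by how far the bond changes have come at the transition state, 36% on average (under 40% early, over 60% late), the transition state is early; the per cent of the stretch says where it lies on the way, which is another measure. How high does the transition state stand? The calculation gives a barrier of 27.5 kcal/mol in electronic energy above the minimum at the reactant end of the path at B3LYP-D3(BJ)/def2-SVP in the gas phase. Beside it on the board we write a barrier of 29.2 kcal/mol in electronic energy above the minimum at the reactant end of the path at ωB97M-V/def2-TZVP//B3LYP-D3(BJ)/def2-SVP in the gas phase.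

Now we put a finger on C8 and read its two ring bonds, C8-N4 and C8-N1, on the stretch beyond the transition state. 49% into the stretch of the path in which the bonds change, the electronic energy at B3LYP-D3(BJ)/def2-SVP in the gas phase stands at 22.0 kcal/mol above the minimum at the reactant end of the path; C8-N4 is 1.93 Å long (bond order 0.39), C8-N1 is 2.22 Å long (0.29). We keep our finger on C8, and N4 and N1 are the pair we watch at the next point along. 96% into that stretch the energy stands at 5.3 kcal/mol; C8-N4 is 2.49 Å long (bond order 0.07), C8-N1 is 2.72 Å long (0.05). At 96% of that stretch the path is not yet at its end: the energy there lies 6.3 kcal/mol above the minimum at the product end of the path. The computed step comes with a reaction energy in electronic energy between the minima at the two ends of the path at B3LYP-D3(BJ)/def2-SVP in the gas phase that comes to -1.0 kcal/mol.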